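In `C/[N:8]=[N+:7](\C)[N-:9]C(=O)C(F)(F)F`, N8 carries a methyl group, N7 beside it carries a second methyl group and the formal positive charge, and N9 carries the formal negative charge and a trifluoroacetyl group. In `C/[CH:4]=[CH:3]/OC(F)(F)F`, C4 carries a methyl group and C3 carries the oxygen of a trifluoromethoxy group.

What happens when these two molecules meet? The step as drawn is `C/[N:8]=[N+:7](\C)[N-:9]C(=O)C(F)(F)F.C/[CH:4]=[CH:3]/OC(F)(F)F>>C[N:8]1[N:7](C)[N:9](C(=O)C(F)(F)F)[C@@H:4](C)[C@@H:3]1OC(F)(F)F`. N8-C3 forms and N9-C4 forms. N8-N7 drops to a single bond, and C3-C4 drops to a single bond. The product holds a ring of five atoms.

The step drawn here, read from left to right, is a 1,3-dipolar cycloaddition of an azimine to an alkene.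

The transition state of this step has the exo shape. Endo and exo go by the alkene's methyl group here, and not by its ether group. How high is its barrier, and does that word name one number or several?

Unless something else is named, an energy here is an electronic energy at ωB97M-V/def2-TZVP on geometries from B3LYP-D3(BJ)/def2-SVP in the gas phase, and a barrier is counted from the separated molecules. The starting figure for this saddle point is a barrier in electronic energy above the separated molecules at ωB97M-V/def2-TZVP//B3LYP-D3(BJ)/def2-SVP in the gas phase that comes to 14.6 kcal/mol.

What becomes of that figure when the kind of energy changes? Next comes a barrier in electronic energy with zero-point energy above the separated molecules at ωB97M-V/def2-TZVP//B3LYP-D3(BJ)/def2-SVP in the gas phase that comes to 16.2 kcal/mol. Beside it the calculation places a barrier in enthalpy above the separated molecules at ωB97M-V/def2-TZVP//B3LYP-D3(BJ)/def2-SVP in the gas phase that comes to 15.4 kcal/mol. The free energy brings a barrier in free energy (harmonic, 1 atm) above the separated molecules at ωB97M-V/def2-TZVP//B3LYP-D3(BJ)/def2-SVP in the gas phase that comes to 31.2 kcal/mol. A separate treatment of the low modes brings a barrier in free energy (low modes after Grimme, 1 atm) above the separated molecules at ωB97M-V/def2-TZVP//B3LYP-D3(BJ)/def2-SVP in the gas phase that comes to 31.5 kcal/mol.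

And what does the choice of standard state do? The standard state of a free energy for dissolved molecules is the reference concentration at which every species is taken, stated as a molarity. On that footing the saddle point stands at a barrier in free energy (harmonic, 1 M) above the separated molecules at ωB97M-V/def2-TZVP//B3LYP-D3(BJ)/def2-SVP in the gas phase that comes to 29.3 kcal/mol. The low-mode treatment on the same footing brings a barrier in free energy (low modes after Grimme, 1 M) above the separated molecules at ωB97M-V/def2-TZVP//B3LYP-D3(BJ)/def2-SVP in the gas phase that comes to 29.6 kcal/mol.

What do other levels of theory make of the same geometries? Side by side, the barrier in electronic energy above the separated molecules in the gas phase, always with the saddle point and the minima on both sides as optimised at B3LYP-D3(BJ)/def2-SVP, comes to 5.0 kcal/mol at B3LYP-D3(BJ)/def2-SVP, 11.3 kcal/mol at M06-2X/6-311+G(d,p), 8.2 kcal/mol at ωB97X-D/def2-SVP and 14.6 kcal/mol at ωB97M-V/def2-TZVP. Taken singly, set against B3LYP-D3(BJ)/def2-SVP, M06-2X/6-311+G(d,p)//B3LYP-D3(BJ)/def2-SVP raises the barrier, counted from the separated molecules, by 6.3 kcal/mol, both in electronic energy in the gas phase. Likewise, set against B3LYP-D3(BJ)/def2-SVP, ωB97X-D/def2-SVP//B3LYP-D3(BJ)/def2-SVP raises the barrier, counted from the separated molecules, by 3.3 kcal/mol, both in electronic energy in the gas phase.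

What does a surrounding continuum do to the barrier? For the first solvent, going from the gas phase to a conductor-like polarizable continuum model of toluene at B3LYP-D3(BJ)/def2-SVP, in electronic energy, raises the barrier, counted from the separated molecules, by 3.8 kcal/mol. With the second model of that solvent, going from the gas phase to the SMD (solvation model based on density) continuum model of toluene at B3LYP-D3(BJ)/def2-SVP, in electronic energy, raises the barrier, counted from the separated molecules, by 2.8 kcal/mol. For the other solvent, going from the gas phase to a conductor-like polarizable continuum model of acetonitrile at B3LYP-D3(BJ)/def2-SVP, in electronic energy, raises the barrier, counted from the separated molecules, by 6.9 kcal/mol. With its second model, going from the gas phase to the SMD (solvation model based on density) continuum model of acetonitrile at B3LYP-D3(BJ)/def2-SVP, in electronic energy, raises the barrier, counted from the separated molecules, by 6.5 kcal/mol.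

Where does the step lead?

The step has a reaction energy of -36.5 kcal/mol in electronic energy between the minima at the two ends of the path at ωB97M-V/def2-TZVP//B3LYP-D3(BJ)/def2-SVP in the gas phase.

The step shows a reaction energy of -32.1 kcal/mol in electronic energy between the minima at the two ends of the path at B3LYP-D3(BJ)/def2-SVP in the gas phase.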